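`CC[SiH2:2][N:3](C)[C:6](C)=[O:7]>>CC[SiH2:2][O:7]/[C:6](C)=[N:3]/C`

`C[C:6](=[O:7])[N:3](C)[SiH2:2]C(F)(F)F>>C/[C:6]([O:7][SiH2:2]C(F)(F)F)=[N:3]\C`

Read from left to right, both reactions drawn here are of one class: each is a 1,3-shift of a silyl group from nitrogen to oxygen.

One change between the two drawings: the group on Si2 is ethyl in the ethyl member and trifluoromethyl in the trifluoromethyl member. Everything else in the two reactants is identical. Each reactant is an acetamide with a methyl group on N3: C6 carries a methyl group and is double-bonded to O7, and N3 is bonded to C6 and to Si2. Besides N3 and the varied group, Si2 carries two hydrogens.

In both reactions Si2-O7 forms and Si2-N3 breaks; N3-C6 rises to a double bond and C6-O7 drops to a single bond.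

The varied group sits directly on Si2, an atom that loses one bond and gains another in the shift. In the ethyl member a methylene carbon is attached to Si2, with a methyl group on that carbon. In the trifluoromethyl member a single carbon is attached to Si2, bearing three fluorine atoms.

Each product is a silyl imidate: Si2 with its group and two hydrogens stands on O7, and the N3-C6 double bond has a methyl group on each of its two atoms.

The two barriers have one kind of zero: the reactant at its lowest located minimum; every barrier below is an electronic energy at B3LYP-D3(BJ)/def2-SVP; two barriers that lie 1.0 kcal/mol or less apart count as too close to call; one set of geometries, from the gas phase, serves both media.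

The ethyl member's barrier stands at 15.8 kcal/mol and the trifluoromethyl member's at 9.1 kcal/mol in the gas phase, a gap of 6.7 kcal/mol with the trifluoromethyl member as the lower.

In a conductor-like polarizable continuum model of acetonitrile, the ethyl member has a barrier of 15.5 kcal/mol and the trifluoromethyl member one of 8.9 kcal/mol; between the two lies a gap of 6.6 kcal/mol, the trifluoromethyl member being the lower.

Between the gas phase and the conductor-like model of acetonitrile the two barriers move by -0.3 kcal/mol (the ethyl member) and -0.2 kcal/mol (the trifluoromethyl member); the gap, the trifluoromethyl member's barrier less the ethyl member's, goes from -6.7 kcal/mol to -6.6 kcal/mol: a move of 0.1 kcal/mol.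

Taking the counted pairs of the class together, 244 pairs of 171 reactions, the same change of medium moves a barrier by 0.8 kcal/mol in the median and a pair's gap by 0.2 kcal/mol, sizes without sign; eight of ten gaps move by 0.5 kcal/mol or less; of the 162 pairs whose gap is called in the gas phase, the order is kept in the conductor-like model of acetonitrile by 152, turned round by none and too close to call for 10; this pair is among those counted.

With a further pair of the class in view, the gap in the gas phase carries over to the conductor-like model of acetonitrile as it is, within 0.5 kcal/mol in eight cases of ten; a single barrier is another matter: its median move, 0.8 kcal/mol, is at least twice the gap's, 0.2 kcal/mol; these numbers leave aside how near the continuum model comes to the truth.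

For this pair the gap's move is 0.1 kcal/mol: within the 0.5 kcal/mol of eight in ten; and the order stands: the lower barrier is the trifluoromethyl member's in the gas phase and in the conductor-like model of acetonitrile.

How often such an estimate holds was counted on some computed cases of the class; for further cases it may hold less often.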